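Let us start with what the drawings show. Look at the diene `F/[CH:7]=[CH:6]/[CH:3]=[CH2:8]`. Which group sits on a reacting atom? A fluorine, on C7, at one end of the four-carbon chain; the other end, C8, is a plain methylene end. Now look at the partner `O=C[CH:4]=[CH2:1]`. Its aldehyde group is attached to C4, and C1 is again a methylene end.

What has to happen to reach `O=C[C@H:4]1[C@@H:7](F)[CH:6]=[CH:3][CH2:8][CH2:1]1`? Two new bonds: C8-C1 forms and C7-C4 forms. In the same step C8-C3, C6-C7 and C1-C4 each drop to a single bond, and C3-C6 rises to a double bond. The product as drawn is a cyclohexene that carries the fluorine and the aldehyde group on neighbouring carbons, C7 and C4.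

What does the saddle point look like? The optimised structure has the reacting atoms in a ring of six atoms, with the diene s-cis and the approach endo. All geometries were optimised at B3LYP-D3(BJ)/def2-SVP, and every other level here is a single point on those geometries.

How high is the barrier, and how does the number differ from level to level? You need a convention before any energy: what follows is electronic energy at B3LYP-D3(BJ)/def2-SVP in the gas phase wherever nothing else is named, with each barrier counted from the separated molecules. For the climb to this saddle point you then get a barrier in electronic energy above the separated molecules at B3LYP-D3(BJ)/def2-SVP in the gas phase that comes to 9.1 kcal/mol. And what does the reaction give back? The calculation finds a reaction energy in electronic energy between the separate, relaxed molecules of the two sides at B3LYP-D3(BJ)/def2-SVP in the gas phase that comes to -44.8 kcal/mol.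

Now turn to the two single-point levels. The single points yield a barrier in electronic energy above the separated molecules at ωB97M-V/def2-TZVP//B3LYP-D3(BJ)/def2-SVP in the gas phase that comes to 16.4 kcal/mol. As for the shift, set against B3LYP-D3(BJ)/def2-SVP, ωB97M-V/def2-TZVP//B3LYP-D3(BJ)/def2-SVP raises the barrier, counted from the separated molecules, by 7.3 kcal/mol, both in electronic energy in the gas phase. For product against reactants you have a reaction energy in electronic energy between the separate, relaxed molecules of the two sides at ωB97M-V/def2-TZVP//B3LYP-D3(BJ)/def2-SVP in the gas phase that comes to -45.9 kcal/mol.

What about the remaining level? Here you find a barrier in electronic energy above the separated molecules at ωB97X-D/6-311+G(d,p)//B3LYP-D3(BJ)/def2-SVP in the gas phase that comes to 15.7 kcal/mol. Beside it stands a reaction energy in electronic energy between the separate, relaxed molecules of the two sides at ωB97X-D/6-311+G(d,p)//B3LYP-D3(BJ)/def2-SVP in the gas phase that comes to -46.5 kcal/mol. For the shift of the barrier, set against B3LYP-D3(BJ)/def2-SVP, ωB97X-D/6-311+G(d,p)//B3LYP-D3(BJ)/def2-SVP raises the barrier, counted from the separated molecules, by 6.6 kcal/mol, both in electronic energy in the gas phase.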